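How far does the barrier of this step shift from one setting to another, and what margin do I keep for a further step of its kind?

Start with the drawing: `COC(OC)/C(C)=[C:4]1\[CH2:2][C:8](=O)[O:3]1>>COC(OC)C(C)=[C:4]=[CH2:2].O=[C:8]=[O:3]`.

The step drawn here, read from left to right, is a loss of carbon dioxide from a 4-alkylidene beta-lactone to an allene.

Look at the reactant. Its ring has four atoms: C2, C4, O3 and C8. C2 is a methylene carbon with two hydrogens, and it stands between C4 and the carbonyl carbon C8. O3 is the ring oxygen, bonded to C8 and to C4. C4 carries no hydrogen; its exocyclic double bond runs to a carbon that bears a methyl group and a dimethoxymethyl group, a carbon with two methoxy groups and one hydrogen.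

Now the bonds. Two bonds break: C2-C8 and O3-C4. C2-C4 rises to a double bond. C4 is then the middle carbon of the allene, and C2 is its methylene end. C8-O3 rises to a double bond as well. C8, with its carbonyl oxygen and O3, departs as carbon dioxide.

The structures are the gas-phase ones throughout, and a solvent model is laid on them in single-point calculations; barriers are told in electronic energy, at B3LYP-D3(BJ)/def2-SVP; each barrier stands above the reactant at its lowest located minimum.

From the gas phase to a conductor-like polarizable continuum model of acetonitrile this step's barrier goes from 46.8 kcal/mol to 42.5 kcal/mol: a change of -4.3 kcal/mol.

Looking at all 60 counted steps of this class, the barrier shifts by a median of -2.1 kcal/mol, in eight of ten steps by -3.6 kcal/mol to -0.5 kcal/mol; this step is one of the counted; it lies below that span.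

Turning to a further step of this class, take 2.1 kcal/mol off its barrier in the gas phase to estimate the one in the conductor-like model of acetonitrile; the margin that goes with the estimate is 1.6 kcal/mol, the farthest that the span runs from its median; such a margin leaves the continuum model's own error aside; more than half of the median shift is margin here (1.6 kcal/mol of 2.1 kcal/mol): the direction carries to a further step, the size much less so.

This step's barrier by the rule is 46.8 kcal/mol less 2.1 kcal/mol, which is 44.7 kcal/mol; the calculation in the conductor-like model of acetonitrile gives 42.5 kcal/mol; the gap, 2.2 kcal/mol, lies outside the margin; had nothing been taken off, 4.3 kcal/mol would lie between the two.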